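`CO/[CH:5]=[CH:6]/[CH:8]=[CH2:2].C[C:3](c1ccco1)=[S:7]>>CO[C@@H:5]1[CH:6]=[CH:8][CH2:2][C@@:3](C)(c2ccco2)[S:7]1`

`CO/[CH:5]=[CH:6]/[CH:8]=[CH2:2].C[C:3](c1ccccc1)=[S:7]>>CO[C@H:5]1[CH:6]=[CH:8][CH2:2][C@:3](C)(c2ccccc2)[S:7]1`

Read from left to right, both reactions drawn here are of one class: each is a hetero-Diels-Alder reaction of a diene with a thiocarbonyl compound.

The diene is the same in the 2-furyl member and the phenyl member: a chain of four carbons running C5, C6, C8, C2, drawn with double bonds at C6-C5 and C2-C8. A methoxy group sits on C5, and C2 is a methylene end. The partner in each member is a thiocarbonyl compound, with C3 double-bonded to the sulfur S7 and carrying a methyl group.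

In both reactions two bonds form, C2-C3 and C5-S7. No atom leaves: everything in the two starting molecules ends up in the product. C3-S7, C2-C8 and C6-C5 each drop to a single bond, and C8-C6 rises to a double bond.

The one group that changes is the other substituent on C3. In the 2-furyl member it is a five-membered ring of four carbons and one oxygen, joined to C3 through the ring carbon next to that oxygen. In the phenyl member it is a six-membered ring of carbons. Either way, the group stands directly on a reacting atom, one that gains a bond.

Each product is a six-membered ring of five carbons and one sulfur, with S7 between C3 and C5. C3 now carries the methyl group and the member's ring substituent, while C5 keeps the methoxy group.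

Each structure is the one optimised in the gas phase, with the solvent model added by a single-point calculation; the zero of both barriers is the separated molecules; which barrier is the lower is said only for gaps over 1.0 kcal/mol; the kind of energy and the level stay the same throughout: electronic energy, at B3LYP-D3(BJ)/def2-SVP. The barriers in the gas phase are 7.5 kcal/mol for the 2-furyl member and 6.0 kcal/mol for the phenyl member: the phenyl member has the lower barrier, by 1.5 kcal/mol. In a conductor-like polarizable continuum model of acetonitrile the calculation gives 8.1 kcal/mol for the 2-furyl member and 6.1 kcal/mol for the phenyl member; between the two lies a gap of 2.0 kcal/mol, the phenyl member being the lower. The 2-furyl member's barrier moves by +0.6 kcal/mol from the gas phase to the conductor-like model of acetonitrile, the phenyl member's by +0.1 kcal/mol; the gap, the phenyl member's barrier less the 2-furyl member's, goes from -1.5 kcal/mol to -2.0 kcal/mol: a move of 0.5 kcal/mol. Among 80 counted pairs that 107 reactions of the class form, a gap moves by 0.4 kcal/mol in the median where a barrier moves by 0.8 kcal/mol (sizes alone), and by 0.7 kcal/mol or less in eight pairs of ten; of the 57 pairs whose gap is called in the gas phase, the order in the conductor-like model of acetonitrile is the same in 55, the reverse in none and too close to call in 2; this pair is among those counted. Where a further pair of the class comes in, the gap in the conductor-like model of acetonitrile is usually found within 0.7 kcal/mol of the gap in the gas phase; a barrier by itself moves by 0.8 kcal/mol in the median, at least twice as far as a gap (0.4 kcal/mol); how true the continuum model is lies outside these numbers. This pair's gap moves by 0.5 kcal/mol, within the allowance of 0.7 kcal/mol; the pair's order holds: the phenyl member has the lower barrier in the gas phase and in the conductor-like model of acetonitrile.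

How often such an estimate holds was counted on some computed cases of the class; for further cases it may hold less often.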